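A: The forecaster saw the structures and the bonds that change, and it saw none of the calculated numbers. The step as drawn is this: `c1nc(C(N=C(N)N)=O)c(nc1-c1ccccc1)/[NH+:4]=[C:2](/c1ccc(cc1)F)C.[c:8]1(C)[nH:6]cc[cH:5]1.[O-]P(=O)(Oc1ccccc1)Oc1ccccc1>>NC(=NC(=O)c1c([NH:4][C@@:2]([C@@H:5]2[C:8](C)=[NH+:6]C=C2)(c2ccc(cc2)F)C)nc(cn1)-c1ccccc1)N.c1c(OP(Oc2ccccc2)([O-])=O)cccc1`

B: And what class is that?

A: In kind, the step is an addition of an indole or pyrrole to an iminium ion, with a phosphate beside both.

B: What can anyone read off the drawing?

A: In the substrate, C2 carries a methyl group and a para-fluorophenyl ring. C2 is double-bonded to N4, which bears a proton and the positive charge. N4 also carries the pyrazine ring. In the pyrrole, C8 bears the methyl group and is bonded to N6 and C5. In the product, C2 and C5 are bonded, C2-N4 and C5-C8 have become single bonds, and C8 is double-bonded to N6, which bears the positive charge. The diphenyl phosphate stands on both sides, unchanged as drawn.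

B: What reasoning did that allow?

A: The forecaster reasoned that the protonated nitrogen and the pyrazine ring would make C2 a strong electrophile. It expected C5 to be only a moderately good nucleophile. The forecaster thought the methyl group on C8 would help with the developing charge.

B: What works against the attack?

A: The forecaster argued that the phosphate would temper the electrophile in a stabilised ion pair. It reasoned that attack would dearomatise the pyrrole ring.

B: And the transition state?

A: The forecaster expected an uphill product and a fairly late transition state. It inferred its C2-C5 distance from that picture. The forecaster concluded that the strong electrophile would offset the other two costs in the barrier.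

B: Now the calculation. What are the energies?

A: One convention comes ahead of them: the zero is the minimum at the start of the path, in gas-phase free energy (1 atm, 298 K, low modes after Grimme), if nothing else is said; at the start of the path the molecules lie together as one complex. The neural network potential OrbMol v2 provided both geometries and energies.

B: How high is the climb?

A: The computation gives a barrier of 21.9 kcal/mol. The blind forecast of 17.0 kcal/mol for the barrier lies 4.9 kcal/mol under the calculated value. The barrier is that of one starting conformer.

B: And the product side?

A: The step comes with a reaction energy of 7.1 kcal/mol, from start to end of the path, where the products lie together as an ion pair.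

B: What do the bonds look like at the saddle point?

A: GFN2-xTB provided the bond orders, of Wiberg's kind. The new bond shows a C2-C5 bond order of 0.38 in the transition structure, beside a C2-N4 bond order of 1.27. In the ring there is a C5-C8 bond order of 1.22, with a C8-N6 bond order of 1.43.

B: And the distance between C2 and C5?

A: The new bond has C2-C5 measuring 1.58 Å at the end of the path, and the optimised saddle point shows C2-C5 measuring 2.11 Å at the saddle point. The guess of 2.08 Å for C2-C5 is 0.03 Å shorter than the calculated value. The potential mimics ωB97M-V with def2-TZVPD. The energy of the saddle point was raised by four tenths of a kcal/mol, to agree with DFT on steps of this kind.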